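`FC(F)(F)[C:7]#[N+:1][O-:5].O=S(=O)(c1ccc(Cl)cc1)[C:3]#[N:4]`

Notes to self on this one, structures before anything else. A trifluoromethyl group sits on C7. C7 is triple-bonded to N1, which carries the positive formal charge, and N1 holds O5, which carries the negative one. That molecule is `[O-][N+]#CC(F)(F)F`. In the other molecule, `[N:4]#[C:3]S(=O)(=O)c1ccc(Cl)cc1`, a sulfonyl group sits on C3, the sulfur also bears a chlorophenyl ring, and C3 is triple-bonded to N4.

The step as drawn: `FC(F)(F)[C:7]#[N+:1][O-:5].O=S(=O)(c1ccc(Cl)cc1)[C:3]#[N:4]>>O=S(=O)(c1ccc(Cl)cc1)[c:3]1[o:5][n:1][c:7](C(F)(F)F)[n:4]1`

As drawn, from left to right, this step is a 1,3-dipolar cycloaddition of a nitrile oxide to a nitrile.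

Reading the drawing: two bonds form, C7-N4 and O5-C3. The product has a five-membered ring, and going round it gives C3, O5, N1, C7, N4, then back to C3. The trifluoromethyl group stays on C7 and the sulfonyl group stays on C3. The chlorophenyl ring is untouched as drawn.

The saddle point and the minima on both sides were optimised at B3LYP-D3(BJ)/def2-SVP in gas phase. At the saddle point the reacting atoms form a ring of five atoms. Every other level in these notes is a single point on those geometries.

So what is open? How high does the saddle point lie above the two separated molecules? How far does that number differ from one level to another? And what does each level give for the energy between the two ends of the step?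

The level is B3LYP-D3(BJ)/def2-SVP in the gas phase and the energies are given in electronic energy, unless something else is named; a barrier is counted from the separated molecules.

Shifts go down here before any barrier, one level at a time, and the opening one is this. Going from B3LYP-D3(BJ)/def2-SVP to M06-2X/6-311+G(d,p)//B3LYP-D3(BJ)/def2-SVP, in electronic energy in the gas phase, raises the barrier, counted from the separated molecules, by 4.3 kcal/mol.

Same functional name, other basis set: going from B3LYP-D3(BJ)/def2-SVP to M06-2X/def2-TZVP//B3LYP-D3(BJ)/def2-SVP, in electronic energy in the gas phase, raises the barrier, counted from the separated molecules, by 6.7 kcal/mol.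

Now a different functional name on that same basis set: going from B3LYP-D3(BJ)/def2-SVP to ωB97X-D/def2-TZVP//B3LYP-D3(BJ)/def2-SVP, in electronic energy in the gas phase, raises the barrier, counted from the separated molecules, by 7.1 kcal/mol.

Next the barriers themselves, in the same order of levels, with the geometry's own level at the head of the list. On the geometries optimised at B3LYP-D3(BJ)/def2-SVP, the saddle point's and those of the minima on both sides, the barrier in electronic energy above the separated molecules in the gas phase comes to 8.0 kcal/mol at B3LYP-D3(BJ)/def2-SVP, 12.3 kcal/mol at M06-2X/6-311+G(d,p), 14.7 kcal/mol at M06-2X/def2-TZVP and 15.1 kcal/mol at ωB97X-D/def2-TZVP.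

Now the two ends of the step, with the levels in that order again. The calculation has a -59.5 kcal/mol reaction energy in electronic energy between the separate, relaxed molecules of the two sides at B3LYP-D3(BJ)/def2-SVP in the gas phase.

Next on my list is a -64.1 kcal/mol reaction energy in electronic energy between the separate, relaxed molecules of the two sides at M06-2X/6-311+G(d,p)//B3LYP-D3(BJ)/def2-SVP in the gas phase.

Then comes a -61.3 kcal/mol reaction energy in electronic energy between the separate, relaxed molecules of the two sides at M06-2X/def2-TZVP//B3LYP-D3(BJ)/def2-SVP in the gas phase.

The list closes with a -60.7 kcal/mol reaction energy in electronic energy between the separate, relaxed molecules of the two sides at ωB97X-D/def2-TZVP//B3LYP-D3(BJ)/def2-SVP in the gas phase.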